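`O=[C:6]1[CH:8]=[C:1](Cl)[C@H:7]1Br`

Notes on this one, groups first. C7 carries the bromine and one hydrogen, and it is the stereocentre. Its two ring neighbours are C6, the carbonyl carbon, and C1, which carries the chlorine. C1 is doubly bonded to C8, which has one hydrogen and closes the ring back onto C6. That makes a four-membered ring of carbons, C6, C8, C1 and C7, with one ring double bond and the carbonyl oxygen outside the ring on C6. The two halogens sit on neighbouring ring carbons, and the bromine-bearing carbon is the one attached to the carbonyl carbon.

Here is the reaction as drawn: `O=[C:6]1[CH:8]=[C:1](Cl)[C@H:7]1Br>>O=[C:6]=[CH:8]/[C:1](Cl)=[CH:7]/Br`.

Read left to right, the ring is gone. The right side is an open chain: oxygen, then C6, C8, C1 and C7 in a row, with the chlorine still on C1 and the bromine still on C7. Nothing enters and nothing leaves: one molecule goes to one molecule, with the same atoms on both sides. Now the connections, atom by atom. C6-C7 breaks, and that is the only link between atoms that is lost. Every pair of atoms bonded on the right is already bonded on the left. The rest is bookkeeping of double bonds. C6-C8 rises to a double bond, so C6 ends up with two double bonds, one to oxygen and one to C8: the ketene end of the product. C1-C7 rises to a double bond, and C8-C1 drops to a single bond. C7 therefore stops being a stereocentre: in the product it is a doubly bonded carbon with its hydrogen and the bromine. C8 keeps its one hydrogen throughout. Next question: how high is the barrier to this ring opening?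

No structure was relaxed in a solvent: each number there rests on single points at the gas-phase geometries and is set against the gas phase; energies are electronic, at B3LYP-D3(BJ)/def2-SVP, the barrier counted from the minimum at the reactant end of the path; 0.5 kcal/mol or less counts as about the same. For this ring opening the calculation finds a barrier of 21.6 kcal/mol in the gas phase. For acetonitrile, the conductor-like model raises the barrier by 1.6 kcal/mol; SMD raises it by 2.1 kcal/mol. For toluene, the conductor-like model raises the barrier by 0.9 kcal/mol; SMD raises it by 1.5 kcal/mol. Acetonitrile leaves the barrier 0.7 kcal/mol above where toluene leaves it, both in the conductor-like model. The charges are IAO charges. The labelled atoms are the ring carbons as drawn, C6, C7, C8 and C1, and the bonds that change at them are C6-C7, which breaks, C6-C8 and C1-C7, which rise to double bonds, and C8-C1, which drops to a single bond. Signs aside, the labelled atoms bear 0.23 e more charge at the transition state than at the reactant end of the path. Take 100 steps computed alike whose labelled atoms bear over 0.10 e more charge, signs aside, at the transition state: acetonitrile in the conductor-like model lowers the barrier in 64 of them, leaves it about the same in 20 and raises it in 16; this step is among the 16 with the higher barrier; in SMD acetonitrile raises this step's barrier.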